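`C[C:1]1=[CH:3][S:8][C@H:6]1C1OCCO1>>C/[C:1]([CH:3]=[S:8])=[CH:6]\C1OCCO1`

`CC(C)O[C@@H:6]1[C:1](C)=[CH:3][S:8]1>>CC(C)O/[CH:6]=[C:1](\C)[CH:3]=[S:8]`

Each of the two reactions drawn here, read from left to right, is a four-electron ring opening of a 2H-thiete.

The single change between the two structures is the group on C6. The 1,3-dioxolan-2-yl member carries a 1,3-dioxolan-2-yl group there, tied to C6 through the ring carbon that stands between the group's two oxygens. That group is a five-membered ring. The isopropoxy member carries an isopropoxy group there, tied to C6 through its oxygen. Each reactant is a four-membered ring of one sulfur and three carbons. In both members the ring runs S8, C3, C1, C6 and back to S8, with a double bond between C1 and C3, a methyl group on C1, a hydrogen on C3, and a hydrogen on C6 next to the changed group. The bond changes are the same in both. S8-C6 breaks, and no new bond joins atoms that were apart. S8-C3 rises to a double bond, C1-C6 rises to a double bond, and C3-C1 drops to a single bond. The changed group sits directly on C6, one end of the bond that breaks. Each product is an open-chain thioaldehyde: S8 and C3 at one end, then C1 with its methyl group, then C6 with its hydrogen and the changed group.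

The barriers are told at B3LYP-D3(BJ)/def2-SVP, in the gas phase, all of them; for either member a barrier is the height above the reactant at its lowest located minimum; no structure is optimised anew for the other kind of energy: geometries and harmonic frequencies are those of B3LYP-D3(BJ)/def2-SVP; at 1.0 kcal/mol or less a gap counts as too close to call; to get the zero-point-corrected energy, the harmonic vibrations' zero-point energy is added to the electronic energy.

The 1,3-dioxolan-2-yl member's barrier stands at 24.5 kcal/mol and the isopropoxy member's at 8.8 kcal/mol in electronic energy; between the two lies a gap of 15.7 kcal/mol, the isopropoxy member being the lower.

In the zero-point-corrected energy, the 1,3-dioxolan-2-yl member has a barrier of 23.4 kcal/mol and the isopropoxy member one of 8.2 kcal/mol: the two lie 15.2 kcal/mol apart, and the isopropoxy member has the lower barrier.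

With the change of the kind of energy the 1,3-dioxolan-2-yl member's barrier moves by -1.1 kcal/mol and the isopropoxy member's by -0.6 kcal/mol; the gap between the two, counted as the isopropoxy member's barrier less the 1,3-dioxolan-2-yl member's, changes from -15.7 kcal/mol to -15.2 kcal/mol, by 0.5 kcal/mol.

For the 54 pairs counted in this class, which 45 reactions make up, 0.9 kcal/mol is the median size of a barrier's move and 0.1 kcal/mol that of a gap's; eight of ten gaps move by 0.4 kcal/mol or less; of the 37 pairs whose gap is called in electronic energy, the order is kept in the zero-point-corrected energy by 37, turned round by none and too close to call for none; this pair is among those counted.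

For a further pair of this class, the gap in electronic energy carries over to the zero-point-corrected energy as it is, within 0.4 kcal/mol in eight cases of ten; the barriers themselves move at least twice as far: 0.9 kcal/mol in the median against 0.1 kcal/mol; these numbers leave aside how near the harmonic treatment comes to the truth.

With 0.5 kcal/mol, the move of this pair's gap lies beyond the 0.4 kcal/mol that eight of ten keep; the order of the two holds, with the isopropoxy member the lower in electronic energy as in the zero-point-corrected energy.

How often such an estimate holds was counted on some computed cases of the class; for further cases it may hold less often.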